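How high is the barrier when a hydrogen on this rhodium moves onto the alkene it already holds? Here is the step: `[RhH2+:6]<-1<-2(<-[P:5](c3ccccc3)(c3ccccc3)CC[P:4]2(c2ccccc2)c2ccccc2)(<-[CH:3](=[CH2:2]1)C[C@]1(C)C(=C(C(S1)=O)C)O)<-[OH]C>>[RhH+:6]<-1([C@@H:3](C[C@]2(SC(C(=C2O)C)=O)C)[CH3:2])(<-[OH]C)<-[P:4](c2ccccc2)(c2ccccc2)CC[P:5]1(c1ccccc1)c1ccccc1`. The change drawn is an insertion of an alkene into one rhodium-hydrogen bond of a cationic dihydride. Reading the start, Rh6 carries H6 and a second hydrogen, and it holds C2 and C3 side-on. C2 is the terminal carbon of the alkene, while C3 carries a methylene leading to a five-membered ring with sulfur, a carbonyl, a hydroxy group and two methyl groups. In the starting complex Rh6 bears bis(diphenylphosphino)ethane and methanol. In the end form, C3 sits on Rh6 as an alkyl carbon, and C2 is a methyl group carrying the former H6. Both energies and geometries were computed with a neural network potential, OrbMol v2.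

The forecaster saw the drawing, the kind of step and a note on the starting form, and no number. It reasoned that an electron-poor cationic metal, gripped by a rigid chelate, already had its hydride lined up with the alkene, and that hydrogen, whose spherical orbital can bond in several directions at once, would pass to the terminal carbon through a compact four-centred saddle point at little cost. The hydride sat opposite a phosphorus or the alkene (the latter a mistake, as the hydride that moves must lie cis to the alkene) and seemed weakly held, and the alkene seemed loosely attached to a poor back-donor, which both pointed to a small barrier. Placing the metal on the internal carbon gave a secondary alkyl, somewhat more crowded, and it judged that this would slow the step slightly, though the ring stayed away from the chelate. It then weighed a metal-hydrogen bond and a side-on contact against a strong carbon-hydrogen bond and a metal-carbon bond, with an agostic contact or a firmer hold on methanol partly repaying the five-coordinate product, and settled on a moderately downhill step. A low, downhill profile suggested an early saddle point, yet it still wanted the metal-hydrogen bond clearly stretched there, with hydrogen bridged between Rh6 and C2.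

Now the calculation. OrbMol v2 approximates ωB97M-V/def2-TZVPD; a small network trained at this level on like steps corrected the electronic energies. The whole bears a single positive charge overall, and the counterion was left out. Gas-phase electronic energy is meant, counted from the first minimum. The path makes a climb of 3.5 kcal/mol to the saddle point. One initial conformer underlies the barrier. The guess for the barrier, 6.0 kcal/mol, came out 2.5 kcal/mol too high. The alkene starts lined up with the bond from Rh6 to H6, so no turn is in the barrier. The end lies 1.7 kcal/mol below the start, and the profile also holds a return barrier of 5.2 kcal/mol. The guess for the end minus the start, -9.0 kcal/mol, lay 7.3 kcal/mol too low.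

On to the bonds. C2-H6 forms, and Rh6-H6 and Rh6-C2 pass into an agostic contact. Follow the hydrogen first: at the outset Rh6-H6 is 1.57 Å, at the top 1.62 Å, at the finish 1.83 Å. On Rh6-H6 at the transition state the forecaster offered 1.68 Å, which is 0.06 Å too long. Rh6-C2 stands at 2.23 Å at the top, against 2.26 Å at the outset and 2.31 Å at the finish. At the finish C2-H6 stands at 1.19 Å. Though it is not drawn, at the end H6 and C2 are still held by Rh6, an agostic contact. No length is given for C2-H6 at the saddle point, where the method is less sure. Now the carbons: C3-C2 moves from 1.38 Å through 1.42 Å at the top to 1.49 Å, and Rh6-C3 is 2.14 Å at the top and 2.06 Å at the finish. The angle C3-Rh6-H6 is about 100° at the outset, about 85° at the top and 70° at the finish. The chelate arms move as well: Rh6-P4 runs from 2.38 Å through 2.32 Å at the top to 2.23 Å, and at the top Rh6-P5 is 2.31 Å; it is 2.27 Å at the outset and 2.36 Å at the finish.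

Some limits belong in these notes. The electronic energies include no zero-point energy, and a hydrogen moves in this step. Forms with the ligands rearranged were not computed. Just this step of the cycle was calculated.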